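In the nitrone `COC(=O)C[N+:9](=[CH2:6])[O-:3]`, nitrogen N9 carries the negatively charged oxygen O3, the methylene end C6 and a side chain whose ester group lies one carbon away from N9, so that the ester stands on no reacting atom. In the alkyne `Fc1cccc([C:7]#[CH:2])c1`, C7 bears a phenyl ring with a fluorine meta to the triple bond, and C2 is the terminal carbon with its single hydrogen. The product as drawn is `COC(=O)C[N:9]1[CH2:6][CH:2]=[C:7](c2cccc(F)c2)[O:3]1`. As drawn, from left to right, this step is a 1,3-dipolar cycloaddition of a nitrone to an alkyne.

Reading the two sides against each other, C6-C2 forms and O3-C7 forms, and a ring of five atoms closes through N9. C6-N9 drops to a single bond, and C2-C7, a triple bond on the left, is drawn as a double bond on the right. The aryl-bearing carbon C7 ends up on oxygen, and the terminal carbon C2 ends up on the former methylene end.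

The saddle point, where the reacting atoms form a ring of five atoms, and the minima on both sides were optimised at B3LYP-D3(BJ)/def2-SVP. Every other level discussed here is a single point on those geometries. Two questions are open. How high is the barrier at each level, and how far does each number lie from the one at the level of the geometry? This discussion concerns these levels and this saddle point alone, and it names no level as the right one.

Energies are given in electronic energy at B3LYP-D3(BJ)/def2-SVP in the gas phase and a barrier is counted from the separated molecules, unless something else is named. For the geometry's own level, the calculation gives a barrier of 2.9 kcal/mol at B3LYP-D3(BJ)/def2-SVP in the gas phase, in electronic energy, above the separated molecules. Between the two sides of the step stands a reaction energy of -56.4 kcal/mol at B3LYP-D3(BJ)/def2-SVP in the gas phase, in electronic energy, between the separate, relaxed molecules of the two sides.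

The next level to take is B3LYP/def2-SVP, which keeps the basis set of the reference. Here the step has a barrier of 12.9 kcal/mol at B3LYP/def2-SVP//B3LYP-D3(BJ)/def2-SVP in the gas phase, in electronic energy, above the separated molecules. Its two sides are separated by a reaction energy of -46.7 kcal/mol at B3LYP/def2-SVP//B3LYP-D3(BJ)/def2-SVP in the gas phase, in electronic energy, between the separate, relaxed molecules of the two sides. With B3LYP-D3(BJ)/def2-SVP as the reference, B3LYP/def2-SVP//B3LYP-D3(BJ)/def2-SVP gives a barrier, counted from the separated molecules, that is 10.0 kcal/mol higher, in electronic energy in the gas phase.

The remaining two levels share a basis set with each other, and they are taken one after the other. The single point at M06-2X/6-311+G(d,p) yields a barrier of 8.0 kcal/mol at M06-2X/6-311+G(d,p)//B3LYP-D3(BJ)/def2-SVP in the gas phase, in electronic energy, above the separated molecules. For the two sides it yields a reaction energy of -55.7 kcal/mol at M06-2X/6-311+G(d,p)//B3LYP-D3(BJ)/def2-SVP in the gas phase, in electronic energy, between the separate, relaxed molecules of the two sides. With B3LYP-D3(BJ)/def2-SVP as the reference, M06-2X/6-311+G(d,p)//B3LYP-D3(BJ)/def2-SVP gives a barrier, counted from the separated molecules, that is 5.1 kcal/mol higher, in electronic energy in the gas phase.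

The last single point, at ωB97X-D/6-311+G(d,p), comes to a barrier of 9.3 kcal/mol at ωB97X-D/6-311+G(d,p)//B3LYP-D3(BJ)/def2-SVP in the gas phase, in electronic energy, above the separated molecules. Beside it stands a reaction energy of -54.3 kcal/mol at ωB97X-D/6-311+G(d,p)//B3LYP-D3(BJ)/def2-SVP in the gas phase, in electronic energy, between the separate, relaxed molecules of the two sides. With B3LYP-D3(BJ)/def2-SVP as the reference, ωB97X-D/6-311+G(d,p)//B3LYP-D3(BJ)/def2-SVP gives a barrier, counted from the separated molecules, that is 6.4 kcal/mol higher, in electronic energy in the gas phase.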